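Notes for later, read from the drawing outward. On the azide `CS(=O)(=O)[N:4]=[N+:6]=[N-:9]`, N4 is the nitrogen that carries the methylsulfonyl group, so the sulfur with its two oxygens and its methyl sits directly on a reacting atom. N6 is the middle nitrogen of the chain, drawn with the formal plus charge, and N9 is the terminal one, drawn with the formal minus charge and bonded to N6 alone. On the alkyne `[CH:8]#[C:3]CCCC`, C3 carries the butyl chain and C8 carries a hydrogen, and the two are joined by the triple bond. So the two ends of the alkyne bear different groups, and the two ends of the azide do too.

The step as drawn is `CS(=O)(=O)[N:4]=[N+:6]=[N-:9].CCCC[C:3]#[CH:8]>>CCCC[c:3]1[n:9][n:6][n:4](S(C)(=O)=O)[cH:8]1`. Two bonds form: N4-C8 and N9-C3. The sulfonyl nitrogen ends up on the carbon with the hydrogen, and the terminal nitrogen on the carbon with the butyl chain. The product `CCCCc1cn(S(C)(=O)=O)nn1` holds a five-membered ring.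

The step drawn here, read from left to right, is a 1,3-dipolar cycloaddition of an azide to an alkyne.

One convention for these notes: unless the sentence names something else, read every energy as electronic energy at B3LYP-D3(BJ)/def2-SVP in the gas phase and every barrier as measured from the complex of the two partners. The charges are IAO charges and the bond orders are of Wiberg's kind, in the IAO basis.

What is open is how the path runs between these structures. The atoms to watch are N4 with C8 and N9 with C3: at 24% of the stretch of the path in which the bonds change, the electronic energy at B3LYP-D3(BJ)/def2-SVP in the gas phase is 21.5 kcal/mol above the complex of the two partners, with N4-C8 at 2.22 Å (bond order 0.23), N9-C3 at 2.23 Å (0.25).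

Where does the transition state lie? 28% of the stretch of the path in which the bonds change lies before the transition state.

How high is it? The saddle point comes with a barrier that comes to 21.7 kcal/mol above the complex of the two partners, in electronic energy at B3LYP-D3(BJ)/def2-SVP in the gas phase. Right beside it stands a barrier that comes to 24.6 kcal/mol above the complex of the two partners, in electronic energy at ωB97M-V/def2-TZVP//B3LYP-D3(BJ)/def2-SVP in the gas phase.

And judged by the bond orders, is that saddle point early or late? Early or late is judged here by the bond orders: on average the two forming bonds have come 23% of their way at the transition state (early under 40%, late over 60%), which makes it early; the place on the way, in per cent of the stretch, is a second measure.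

Do N4-C8 and N9-C3 change together or one after the other? Along the path N4-C8 and N9-C3 change together. The path has a single stage.

Now N4 with C8 and N9 with C3 once more: at 75% of the stretch of the path in which the bonds change, the electronic energy at B3LYP-D3(BJ)/def2-SVP in the gas phase is 19.6 kcal/mol below the complex of the two partners, with N4-C8 at 1.64 Å (bond order 0.94), N9-C3 at 1.61 Å (0.98).

From the point at 75% of that stretch the energy has 40.0 kcal/mol yet to fall to the minimum at the product end of the path. The step as a whole has a reaction energy of -59.6 kcal/mol between the minima at the two ends of the path, in electronic energy at B3LYP-D3(BJ)/def2-SVP in the gas phase.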